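A first look at `CN(C)[C:6](=O)[CH:8](C)[C-:3]=[NH2+:5]>>CN(C)[C:6](=O)/[C:3]([NH2:5])=[CH:8]/C` raises one question: what is C3, drawn with a negative charge beside a positive N5? The forecaster thought that C3 was a carbene in disguise, with a lone pair and an empty orbital that N5 would feed. As drawn, C6 leaves C8 for C3: C6-C3 forms and C6-C8 breaks, while C3-C8 rises to a double bond and C3-N5 drops to a single bond. The forecaster reasoned that a carbene of this kind would ease its electron deficiency by pulling a group across from the neighbouring carbon. The forecaster pictured a three-membered arrangement at the crest, with C6 bridging C3 and C8.

What would decide the height of that crest? The forecaster argued that the acyl unit should migrate readily because its carbonyl pi system could interact with the developing empty orbital. It reasoned that strong amino donation at C3 should weaken the drive to accept the group, and it expected a barrier above that of a bare alkylcarbene. How far along would the crossing be? The forecaster judged that the conjugated product should lie well beneath the reactant, and it concluded that the transition state should be early. It expected the breaking C6-C8 to be still short, and it expected the forming C6-C3 to be still long. The forecaster concluded with a figure for the barrier and one for each of those two distances.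

What has to be known before any of this can be tested? Is there a crest joining these two structures, and what moves at it? The optimised structure has a single imaginary frequency of 542i cm-1. Of the stretching of the two forming and breaking bonds in the imaginary mode, C6-C3 makes up 64%.

Now the distances, beginning with the bond that goes. The calculation takes it from C6-C8 at 1.54 Å at the reactant end of the path to C6-C8 at 1.81 Å at the transition state. The forecast of 1.78 Å for C6-C8 is 0.03 Å shorter than the calculated value and counts as a hit. And the bond that comes? Its partner in the exchange stands with C6-C3 at 1.84 Å. The forecast of 2.05 Å for C6-C3 is 0.21 Å longer than the calculated value. Once made, this bond shows C6-C3 at 1.51 Å at the product end of the path.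

What does the climb cost? The reference has to be stated with care: unless something else is named, an energy here is an electronic energy at ωB97M-V/def2-TZVP on geometries from B3LYP-D3(BJ)/def2-SVP in the gas phase, and a barrier is counted from the minimum at the reactant end of the path. On the geometries optimised at B3LYP-D3(BJ)/def2-SVP, the saddle point's and those of the minima on both sides, the barrier in electronic energy above the minimum at the reactant end of the path in the gas phase comes to 26.5 kcal/mol at B3LYP-D3(BJ)/def2-SVP, 27.9 kcal/mol at M06-2X/def2-TZVP and 29.5 kcal/mol at ωB97M-V/def2-TZVP. The blind forecast of 19.0 kcal/mol for the barrier in electronic energy above the minimum at the reactant end of the path at ωB97M-V/def2-TZVP//B3LYP-D3(BJ)/def2-SVP in the gas phase lies 10.5 kcal/mol under the calculated value. The balance of the whole step is a reaction energy in electronic energy between the minima at the two ends of the path at ωB97M-V/def2-TZVP//B3LYP-D3(BJ)/def2-SVP in the gas phase that comes to -33.7 kcal/mol.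

Distances alone leave open how much of each bond is present, and that calls for a measure of the electrons. Charges are IAO charges and bond orders are Wiberg bond orders in the IAO basis, at B3LYP-D3(BJ)/def2-SVP. The two bonds of the exchange show C6-C3 with a bond order of 0.48 at the transition state and C6-C8 with a bond order of 0.55. Do the ties of C3 to N5 and C8 stay as they were? The calculation has C3-N5 with a bond order of 1.40 and C3-C8 with a bond order of 1.29.

Does charge move on the carbons that trade the bond? The receiving carbon holds C3 with a charge of -0.17 e at the reactant end of the path, then C3 with a charge of -0.10 e at the transition state. The migrating carbon holds C6 with a charge of 0.42 e at the reactant end of the path, then C6 with a charge of 0.42 e at the transition state.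

Is there an intermediate stop on the way, or does one bond wait for the other? Along the path C6-C3 and C6-C8 change together, and along the path the bonds change in one stage. How far have the bonds come at the crest? C6-C3 stands at 49% of its change in bond order at the transition state, and C6-C8 stands at 42% of its change in bond order. The two forming and breaking bonds have made 45% of their change in bond order on average. On the character of the crossing, the blind forecast that the transition state would be early does not hold: the transition state is central.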